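Student: What happens when this methoxy pyrone meets this alkyne, and which bonds change on the way?

Tutor: Let us begin with the drawing: `CO[c:1]1[cH:6][cH:2][cH:7]c(=O)[o:9]1.CO[C:4]#[C:5]C>>CO[C@:1]12[CH:6]=[CH:2][C@H:7](C(=O)[O:9]1)[C:5](C)=[C:4]2OC`. In the pyrone, C1 carries a methoxy group and is bonded to the ring oxygen O9, while C7 sits next to the carbonyl carbon. The six-membered ring holds C1, C6, C2, C7, the carbonyl carbon and O9. On the alkyne, C4 carries a methoxy group and C5 a methyl group. Two bonds form, C7-C5 and C1-C4. In the drawn product, O9 and the carbonyl carbon make up a bridge, C6 and C2 share a double bond, and C4 and C5 share another. As drawn, from left to right, this step is a Diels-Alder reaction of a 2-pyrone with an alkyne.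

What might one predict from these structures alone? The forecaster reasoned that the methoxy group on C4 would push density onto C5, and that C5 would be the nucleophilic end of the alkyne. The forecaster expected C5 to reach toward C7 first, with C1-C4 lagging because C1 and C4 both carry methoxy groups. The forecaster reasoned that nothing would stabilise a discrete zwitterion, so it expected one continuous stage. The forecaster judged that the transition state would sit midway between the two ends. The forecaster reasoned that giving up the ring's conjugation would cost energy and keep the barrier from being low, and that the match between the two partners would offset part of that cost.

Now to the calculation. Energies are given in electronic energy at B3LYP-D3(BJ)/def2-SVP in the gas phase, unless something else is named, and a barrier is counted from the complex of the two partners. Bond orders are Wiberg bond orders in the IAO basis.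

Where on the path does the transition state lie? The transition state comes at 40% of the stretch of the path in which the bonds change. The blind forecast that the transition state would be central does not hold: judged by how far the bond changes have come at the transition state, 33% on average (under 40% early, over 60% late), the transition state is early; the per cent of the stretch says where it lies on the way, which is another measure. The bonds to watch are C7-C5 and C1-C4: at 40% of the stretch of the path in which the bonds change the electronic energy at B3LYP-D3(BJ)/def2-SVP in the gas phase is 28.9 kcal/mol above the complex of the two partners, with C7-C5 at 2.29 Å (bond order 0.29), C1-C4 at 2.18 Å (0.32).

How high is the climb? The calculation arrives at a barrier of 29.9 kcal/mol in electronic energy above the complex of the two partners at ωB97M-V/def2-TZVP//B3LYP-D3(BJ)/def2-SVP in the gas phase. Beside that stands a barrier of 28.9 kcal/mol in electronic energy above the complex of the two partners at B3LYP-D3(BJ)/def2-SVP in the gas phase. The blind forecast of 23.0 kcal/mol for the barrier in electronic energy above the complex of the two partners at B3LYP-D3(BJ)/def2-SVP in the gas phase lies 5.9 kcal/mol under the calculated value.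

Each of the two bonds can also be placed on the path by itself: C7-C5 reaches half of its change at 53% of the stretch of the path in which the bonds change, and C1-C4 reaches half of its change at 50% of that stretch. The sequence: the blind forecast that C7-C5 would change before C1-C4 along the path stays open: the calculation does not settle it. The forecast that the path would run in one stage holds: the path has a single stage.

Now look once more at C7-C5 and C1-C4: at 98% of the stretch of the path in which the bonds change the electronic energy at B3LYP-D3(BJ)/def2-SVP in the gas phase is 13.0 kcal/mol below the complex of the two partners, with C7-C5 at 1.64 Å (bond order 0.89), C1-C4 at 1.63 Å (0.88). At 98% of that stretch the path is not yet at its end: the energy there lies 12.7 kcal/mol above the minimum at the product end of the path. The whole step comes to a -25.7 kcal/mol reaction energy in electronic energy between the minima at the two ends of the path at B3LYP-D3(BJ)/def2-SVP in the gas phase.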